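Which bonds change in `FC(F)(F)OC[C@@:6]1([Cl:2])[N:5]=[N:1]1>>FC(F)(F)OC[C:6][Cl:2].[N:5]#[N:1]`, and what does the barrier of this step tell me about a next step of its class?

Two bonds have to break, C6-N5 and C6-N1, and both of them start at the same carbon. The step drawn here, read from left to right, is a loss of dinitrogen from a diazirine to a carbene.

Start with the reactant, `FC(F)(F)OC[C@@:6]1([Cl:2])[N:5]=[N:1]1`. Its ring has three atoms: C6, N5 and N1. C6 is bonded to each of the two nitrogens, and N5 and N1 are joined to each other by a double bond. Neither nitrogen carries a substituent, so each is bonded only to its two neighbours in the ring. Outside the ring, C6 bears two further groups. One is the chlorine Cl2. The other is a chain that starts with a methylene carbon; that carbon is bonded to an oxygen, and the oxygen carries a trifluoromethyl group. C6 thus has four neighbours and bears no hydrogen. Every bond of that chain is drawn the same on both sides of the arrow, and no atom in the reaction carries a formal charge as drawn.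

The right-hand side has two molecules, and between them they hold every atom of the reactant. The ring is gone. In `[N:5]#[N:1]`, N5 and N1 are joined by a triple bond and are bonded to nothing else. In `FC(F)(F)OC[C:6][Cl:2]`, C6 is the carbene carbon, and it now bears two substituents: Cl2 and the methylene carbon of the chain.

Electronic energies in the gas phase, barriers from the reactant at its lowest located minimum; both levels on geometries from B3LYP-D3(BJ)/def2-SVP. 31.8 kcal/mol at B3LYP-D3(BJ)/def2-SVP, 31.4 kcal/mol at ωB97M-V/def2-TZVP: this step's barrier moves by -0.4 kcal/mol between the two. Among the 56 steps of its class computed alike the median move is +1.3 kcal/mol; between -0.2 kcal/mol and +2.7 kcal/mol lie eight of ten: this step lies under the lower end of that span. In eight of ten or more of these steps the class's median, added to the barrier at B3LYP-D3(BJ)/def2-SVP, gave the barrier at ωB97M-V/def2-TZVP to within 1.5 kcal/mol: on a next step of the class computed alike allow for that much. For this step the sum is 33.1 kcal/mol and the barrier at ωB97M-V/def2-TZVP 31.4 kcal/mol: 1.7 kcal/mol apart, outside the allowance; with nothing added the two barriers lie 0.4 kcal/mol apart; this step is one of the 56 steps counted.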